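In `Fc1cccc([CH2:3][OH:1])c1.C1CC1[CH:2]=[O:7]>>Fc1cccc([CH:3]=[O:1])c1.C1CC1[CH2:2][OH:7]`, two bonds have to be made, H3-C2 and H1-O7, and two have to be broken, H3-C3 and O1-H1. The alcohol `[OH:1][CH2:3]c1cccc(F)c1` carries a fluorine on its benzene ring and a hydroxyl group on the side-chain carbon. That carbon is C3, bonded to H3 and to O1, and O1 in turn holds H1. The partner `[O:7]=[CH:2]C1CC1` carries a three-membered carbon ring next to its carbonyl group. The carbonyl carbon is C2, doubly bonded to O7. Neither the fluorine nor the three-membered ring is among the bonds that change as drawn. H3 has to pass from C3 to C2, and H1 from O1 to O7. As drawn, C3-O1 rises to a double bond and C2-O7 drops to a single bond. On the right of the arrow, `[O:1]=[CH:3]c1cccc(F)c1` has C3 doubly bonded to O1, and `[OH:7][CH2:2]C1CC1` has C2 holding the former H3 and O7 holding the former H1. Each partner thus has one carbon and one oxygen taking part: C3 and O1 on the alcohol, C2 and O7 on the carbonyl partner. The step drawn here, read from left to right, is an uncatalysed transfer of two hydrogens from an alcohol to a carbonyl group.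

Energies and bond orders need a common footing. Unless the sentence names something else, read every energy as electronic energy at B3LYP-D3(BJ)/def2-SVP in the gas phase and every barrier as measured from the complex of the two partners. Bond orders are Wiberg bond orders in the IAO basis. The atoms to look at are H3, which has to reach C2, and H1, which has to reach O7. At 5% of the stretch of the path in which the bonds change, the electronic energy at B3LYP-D3(BJ)/def2-SVP in the gas phase is 12.1 kcal/mol above the complex of the two partners, with H3-C2 at 1.94 Å (bond order 0.05), H1-O7 at 1.60 Å (0.12), H3-C3 at 1.11 Å (0.88), O1-H1 at 0.98 Å (0.75).

Where does the transition state lie? The transition state is reached at 50% of the stretch of the path in which the bonds change. Is it early, central or late? Early or late is judged here by the bond orders: on average the four forming and breaking bonds have come 50% of their way at the transition state (early under 40%, late over 60%), which makes it central; the place on the way, in per cent of the stretch, is a second measure. How high does it stand? The calculation arrives at a barrier that comes to 32.5 kcal/mol in electronic energy above the complex of the two partners at B3LYP-D3(BJ)/def2-SVP in the gas phase. Beside that barrier stands a barrier that comes to 38.2 kcal/mol in electronic energy above the complex of the two partners at ωB97M-V/def2-TZVP//B3LYP-D3(BJ)/def2-SVP in the gas phase. Along the path the bonds change in one stage.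

The bonds to look at now are H3-C3 and O1-H1, the two that have to be broken at C3 and O1. At 75% of the stretch of the path in which the bonds change, the electronic energy at B3LYP-D3(BJ)/def2-SVP in the gas phase is 19.9 kcal/mol above the complex of the two partners, with H3-C2 at 1.12 Å (bond order 0.82), H1-O7 at 0.99 Å (0.72), H3-C3 at 1.71 Å (0.11), O1-H1 at 1.51 Å (0.15). The path goes on beyond the point at 75% of that stretch: the energy there is still 15.6 kcal/mol above the minimum at the product end of the path. The calculation finds a reaction energy that comes to 4.3 kcal/mol in electronic energy between the minima at the two ends of the path at B3LYP-D3(BJ)/def2-SVP in the gas phase.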